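`O=C[C:2]([O:1][CH2:5][C:9]#[CH:8])=[CH2:7]`

A: A formyl group sits on the reacting carbon C2 in `O=C[C:2]([O:1][CH2:5][C:9]#[CH:8])=[CH2:7]>>O=C[C:2](=[O:1])[CH2:7][CH:8]=[C:9]=[CH2:5]`.

B: What else does C2 carry?

A: C2 carries O1 and a double bond to the methylene end C7.

B: And on the far side of O1?

A: O1 carries the methylene C5, which is joined to C9. C9 is tied by a triple bond to the terminal C8.

B: Which bonds must change to reach the right-hand structure?

A: C7-C8 forms and O1-C5 breaks. C2-O1 rises to a double bond, C7-C2 drops to a single bond, C5-C9 rises to a double bond, and C8-C9 drops from a triple to a double bond. The reacting atoms form a ring of six atoms at the transition state. As drawn, from left to right, this step is a propargyl Claisen-type [3,3]-sigmatropic rearrangement to an allene.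

B: What should one expect from the structures alone?

A: The forecaster reasoned that a single event should pass through one transition state with no intermediate, and that the path should run in one stage. The forecaster reasoned that the formyl group on C2 would make C7 an electrophilic end and would stabilise negative charge around O1. It expected O1-C5 to loosen early and to change before C7-C8 along the path. The forecaster judged that the transition state should be central. The forecaster argued that the formyl group should lower the barrier somewhat, and that the density functional should give a slightly low value.

B: What do the energies and bond orders on the path stand for?

A: Unless something else is named, an energy here is an electronic energy at B3LYP-D3(BJ)/def2-SVP in the gas phase, and a barrier is counted from the minimum at the reactant end of the path. Bond orders are Wiberg bond orders in the IAO basis.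

B: Where do C7-C8 and O1-C5 stand near the start of the stretch?

A: At 2% of the stretch of the path in which the bonds change the electronic energy at B3LYP-D3(BJ)/def2-SVP in the gas phase is 15.0 kcal/mol above the minimum at the reactant end of the path, with C7-C8 at 2.61 Å (bond order 0.06), O1-C5 at 1.46 Å (0.89).

B: How many stages does the path have?

A: The blind forecast that the path would run in one stage holds: the path has a single stage.

B: Where does the transition state lie?

A: The transition state lies at 38% of the stretch of the path in which the bonds change. The blind forecast that the transition state would be central does not hold: the two forming and breaking bonds have made 33% of their change in bond order at the transition state, on average: by that measure (under 40% early, over 60% late) it is early; where it lies on the way, in per cent of the stretch, is another measure.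

B: Do C7-C8 and O1-C5 change together or one after the other?

A: The blind forecast that O1-C5 would change before C7-C8 along the path does not hold: along the path C7-C8 changes before O1-C5. C7-C8 is half changed at 40% of the stretch of the path in which the bonds change, and O1-C5 is half changed at 61% of that stretch.

B: How high is the barrier?

A: The calculation gives a barrier in electronic energy above the minimum at the reactant end of the path at ωB97M-V/def2-TZVP//B3LYP-D3(BJ)/def2-SVP in the gas phase that comes to 30.8 kcal/mol. The path itself carries a barrier in electronic energy above the minimum at the reactant end of the path at B3LYP-D3(BJ)/def2-SVP in the gas phase that comes to 25.8 kcal/mol. The blind forecast of 26.0 kcal/mol for the barrier in electronic energy above the minimum at the reactant end of the path at B3LYP-D3(BJ)/def2-SVP in the gas phase lies 0.2 kcal/mol over the calculated value and counts as a hit.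

B: What do C7-C8 and O1-C5 show past the transition state?

A: At 74% of the stretch of the path in which the bonds change the electronic energy at B3LYP-D3(BJ)/def2-SVP in the gas phase is 10.4 kcal/mol above the minimum at the reactant end of the path, with C7-C8 at 1.59 Å (bond order 0.89), O1-C5 at 1.97 Å (0.23). The point at 74% of that stretch is not the path's end: its energy stands 31.7 kcal/mol above the minimum at the product end of the path. The step carries a -21.3 kcal/mol reaction energy in electronic energy between the minima at the two ends of the path at B3LYP-D3(BJ)/def2-SVP in the gas phase.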